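The forecaster saw the drawing of the reaction and the bonds that change in it: `[cH:6]1[c:5]2[C@H](CCc3c4c(cc(cc4)C)[nH]c3)N(C=O)CCc2cc(OC)[c:2]1OCC1CC1.[CH3:1]>>[C:5]12[C@@H:6]([C:2](OCC3CC3)=C(C=C1CCN(C=O)[C@H]2CCc1c[nH]c2cc(ccc12)C)OC)[CH3:1]`. It saw no number from the calculation.

What does the drawing say? C1 is the carbon of the methyl radical. C6 is a ring carbon of the substrate that bears a hydrogen, and it stands between C5 and C2. C2 carries the cyclopropylmethoxy oxygen. C5 is a fusion carbon, bonded to the stereocentre that carries the indole side chain. In the product C6 carries the methyl group and its hydrogen, so C6-C1 forms. As drawn, C5-C6 and C6-C2 drop to single bonds, and C5 bears the unpaired electron.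

As drawn, the step is an attack of a small carbon radical at a carbon of a six-membered aromatic ring.

How high should the climb be? The forecaster thought the methyl radical small and only weakly nucleophilic. The forecaster expected the two alkoxy groups to give the attack no great help. The forecaster reasoned that the lone hydrogen on C6 should leave the approach of the radical open. The forecaster expected an electronic barrier close to that of simple benzene. The forecaster reasoned that joining two species into one at standard state should add a free-energy cost, partly offset by soft modes.

How long should the forming bond be? The forecaster pictured an early transition state for this step. It expected C6-C1 to be long there, as for methyl addition to aromatic rings in general.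

For the height of the climb, the scale is gas-phase free energy (Grimme's treatment of low modes, 1 atm and 298 K), from the separated molecules. Behind the geometries and energies stands a neural network potential named OrbMol v2. The calculation arrives at a barrier that comes to 19.0 kcal/mol. The blind forecast of 18.5 kcal/mol for the barrier lies 0.5 kcal/mol under the calculated value. Beside the barrier stands a -2.8 kcal/mol reaction energy between the separated, relaxed molecules of both sides. A single initial conformer lies behind the barrier.

What of the two ring bonds at C6? The calculated structures have C5-C6 measuring 1.39 Å at the start of the path and C6-C2 measuring 1.38 Å at the reactant end. Beside them stand C5-C6 measuring 1.42 Å at the transition state and C6-C2 measuring 1.41 Å in the transition state. Then come C5-C6 measuring 1.50 Å at the path's product end and C6-C2 measuring 1.50 Å at the path's product end.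

And the new bond itself? The computation gives a C6-C1 separation of 1.55 Å at the product end of the path, beside C6-C1 at 2.16 Å at the saddle point. The guess of 2.29 Å for C6-C1 is 0.13 Å longer than the calculated value. The potential stands in for ωB97M-V in def2-TZVPD. To match DFT on steps of this kind, the energy of the separated reactants was raised by four tenths of a kcal/mol.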